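Bonds to make and break in `C1CC1[NH+:6](C1CC1)[BH3-:9].C[CH:1]=[O:7]>>C1CC1[N:6](C1CC1)[BH2:9].C[CH2:1][OH:7]`: H6-O7 and H9-C1 form, H6-N6 and B9-H9 break. The step drawn here, read from left to right, is a transfer of two hydrogens from an amine borane to a carbonyl group.

Read the left side first. The amine borane `[BH3-:9][NH+:6](C1CC1)C1CC1` carries two three-membered rings on its nitrogen. That nitrogen, N6, holds H6 and a formal plus charge; the boron next to it, B9, holds H9, two further hydrogens and a formal minus charge. The partner `C[CH:1]=[O:7]` is an aldehyde: its carbon C1 bears a methyl group and one hydrogen and is double-bonded to O7.

On the right, in `C[CH2:1][OH:7]`, C1 carries the former H9 and O7 carries the former H6, and C1-O7 drops to a single bond. The carbon C1 ends up with two hydrogens, and O7 ends up with one. The other product, `[BH2:9][N:6](C1CC1)C1CC1`, has lost H6 and H9, and the formal charges on N6 and B9 are gone. N6 and B9 stay joined on both sides of the arrow, and the two rings take no part in the drawn changes. So H6 travels from nitrogen to oxygen, and H9 travels from boron to carbon. For anyone planning this step, the drawn change is a plain swap: two hydrogens leave one molecule and both land on the other molecule.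

The level is B3LYP-D3(BJ)/def2-SVP in the gas phase and the energies are given in electronic energy, unless something else is named; a barrier is counted from the complex of the two partners. The bond orders are of Wiberg's kind, in the IAO basis.

Where do H6 and H9 stand low on the climb? At 2% of the stretch of the path in which the bonds change the electronic energy at B3LYP-D3(BJ)/def2-SVP in the gas phase is 5.1 kcal/mol above the complex of the two partners, with H6-O7 at 1.66 Å (bond order 0.10), H9-C1 at 2.09 Å (0.06), H6-N6 at 1.03 Å (0.79), B9-H9 at 1.24 Å (0.90).

How high is the top of the climb? The calculation finds a barrier of 10.7 kcal/mol in electronic energy above the complex of the two partners at B3LYP-D3(BJ)/def2-SVP in the gas phase. Beside it stands a barrier of 14.8 kcal/mol in electronic energy above the complex of the two partners at ωB97M-V/def2-TZVP//B3LYP-D3(BJ)/def2-SVP in the gas phase.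

Where does the transition state lie? The transition state lies at 41% of the stretch of the path in which the bonds change, and judged by how far the bond changes have come, the transition state is early.

Do the two bonds at H6 go one after the other? Along the path H6-O7 and H6-N6 change together, and the path runs in one stage. For these two bonds in detail, H6-O7 is half changed at 48% of the stretch of the path in which the bonds change, and H6-N6 is half changed at 48% of that stretch.

What of the two bonds at H9 at the transition state? At the transition state, B9-H9 and H9-C1 are about equally far along.

And how do the bonds to H9 stand against those to H6? H9-C1 is further along than H6-O7 at the transition state, and B9-H9 is further along than H6-N6 at the transition state.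

Past the top, the atoms to watch are O7 and C1: at 74% of the stretch of the path in which the bonds change the electronic energy at B3LYP-D3(BJ)/def2-SVP in the gas phase is 5.0 kcal/mol below the complex of the two partners, with H6-O7 at 0.98 Å (bond order 0.76), H9-C1 at 1.12 Å (0.83), H6-N6 at 1.71 Å (0.12), B9-H9 at 1.75 Å (0.12). The point at 74% of that stretch is not the path's end: its energy stands 10.4 kcal/mol above the minimum at the product end of the path. The step as a whole has a reaction energy of -15.4 kcal/mol in electronic energy between the minima at the two ends of the path at B3LYP-D3(BJ)/def2-SVP in the gas phase.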